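The forecaster saw the two drawn structures, the list of bonds that change, and the level and medium of the calculation to come; it saw no energy, no length and no bond order. The reactant `OC(C[N:5]=[O:8])[C:7](O)([OH:9])[CH3:1]` carries a methyl group, C1, on the carbon C7, which also bears two hydroxyl groups, one of them O9 with H9. Two carbon atoms away along the chain sits the nitroso group, N5 doubly bonded to O8. In the product `OC(C[N:5]([OH:8])[CH3:1])[C:7](O)=[O:9]` the methyl group stands on nitrogen and the former H9 stands on O8. The bond C1-N5 forms and the bond O8-H9 forms, while C1-C7 breaks and O9-H9 breaks. As drawn, C7-O9 rises to a double bond and N5-O8 drops to a single bond. The diol carbon thus ends as the carbon of a carboxylic acid group.

The forecaster reasoned that moving a methyl group off carbon as a carbanion-like fragment would be intrinsically costly. It reasoned that the tether between C7 and N5 would prevent a linear transfer. The proton relay was expected to help, since in the forecaster's view protonation at O8 would make the nitrogen more electrophilic. The forecaster argued that growing carbonyl character at O9 would push the methyl group away from C7. The forecaster judged that nothing would delocalise the migrating methyl group, and it therefore expected a high barrier. The forecaster pictured H9 at the saddle point as still closer to O9 than to O8. With the proton in mid-transfer, the methyl group only partly moved and the product side lying lower, the forecaster concluded that the transition state should be central.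

In the optimised saddle point the reacting atoms form a ring of six atoms, and the structure has a single imaginary frequency of 705i cm-1. On the acceptor side of the proton, the calculation finds O8-H9 at 1.36 Å at the transition state. On that distance, the forecast of 1.35 Å for O8-H9 is 0.01 Å shorter than the calculated value and counts as a hit. The donor side shows O9-H9 at 1.08 Å, set against O9-H9 at 0.97 Å at the reactant end of the path. The blind forecast of 1.12 Å for O9-H9 at the transition state is 0.04 Å longer than the calculated value and counts as a hit. The methyl carbon stands between its two partners, with C1-C7 at 2.28 Å and C1-N5 at 2.21 Å.

For the extent of change, bond orders are Wiberg bond orders in the IAO basis and charges are IAO charges. Among the four bonds, C1-C7 has covered 66% of the way to its product bond order at the transition state, and C1-N5 has covered 39% of the way to its product bond order. For the two bonds to the proton, at the transition state, O8-H9 and O9-H9 are about equally far along. Over all four, the four forming and breaking bonds have made 45% of their change in bond order on average at the transition state. As to where the saddle point lies along the path, the blind forecast that the transition state would be central holds: the saddle point is central.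

The energies remain, and what follows is electronic energy at B3LYP-D3(BJ)/def2-SVP in the gas phase wherever nothing else is named, with each barrier counted from the minimum at the reactant end of the path. The step ends with a -21.2 kcal/mol reaction energy in electronic energy between the minima at the two ends of the path at B3LYP-D3(BJ)/def2-SVP in the gas phase. The climb to the saddle point comes out as a barrier of 55.8 kcal/mol in electronic energy above the minimum at the reactant end of the path at B3LYP-D3(BJ)/def2-SVP in the gas phase. Regarding this height, the blind forecast of 55.0 kcal/mol for the barrier in electronic energy above the minimum at the reactant end of the path at B3LYP-D3(BJ)/def2-SVP in the gas phase lies 0.8 kcal/mol under the calculated value and counts as a hit. On the same geometries the more reliable ωB97M-V/def2-TZVP gives this step a barrier of 67.2 kcal/mol and a reaction energy of -16.9 kcal/mol.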